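`COC(=O)[C:5](/[CH:7]=[CH:6]/OC(F)(F)F)=[N+:4]=[N-:8]`

As drawn, C5 carries a methyl ester and a diazo unit, whose two nitrogens are N4, bonded to C5, and the terminal N8. The third neighbour of C5 is C7, the inner carbon of an alkene. The outer alkene carbon, C6, carries one hydrogen and a trifluoromethoxy group, attached through its oxygen. The alkene is drawn trans, with C5 and that oxygen on opposite sides of it. N4 bears a formal positive charge and N8 a formal negative one.

The reaction is `COC(=O)[C:5](/[CH:7]=[CH:6]/OC(F)(F)F)=[N+:4]=[N-:8]>>COC(=O)[C:5]1=[CH:7][C@H:6](OC(F)(F)F)[N:8]=[N:4]1`.

Along the reactant's backbone, N8, N4, C5, C7 and C6 make an open chain of five atoms, and the two ends of that chain are bonded to each other in the product. The product holds a five-membered ring of three carbons and two nitrogens. Going round it from the carbon with the ester, the atoms are C5, C7, C6, N8 and N4, and N4 leads back to C5.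

Between the two structures C6-N8 forms, and no bond breaks as drawn. What does this new bond ask of the others? C6-C7 and C5-N4 drop to single bonds, and C7-C5 rises to a double bond. N4-N8 is drawn double on both sides of the arrow. The two formal charges of the reactant are absent from the product. Both groups stay on their carbons, the ester on C5 and the trifluoromethoxy group on C6, and C7 keeps its hydrogen. C6 now has four neighbours, namely its hydrogen, the oxygen, C7 and N8, and the product is drawn with one configuration at that carbon.

No structure was relaxed in a solvent: each number there rests on single points at the gas-phase geometries and is set against the gas phase; energies are electronic, at B3LYP-D3(BJ)/def2-SVP, the barrier counted from the minimum at the reactant end of the path; 0.5 kcal/mol or less counts as about the same.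

For this closure of N8 onto C6, the calculation finds a barrier of 29.5 kcal/mol in the gas phase.

The conductor-like model lowers the barrier by 0.4 kcal/mol in acetonitrile and lowers it by 0.2 kcal/mol in toluene: both count as about the same as in the gas phase.

SMD lowers the barrier by 1.2 kcal/mol in acetonitrile and lowers it by 0.7 kcal/mol in toluene.

For acetonitrile SMD leaves the barrier 0.8 kcal/mol below the conductor-like model's, the larger of the two gaps between the models.

Charges are IAO charges.

The labelled atoms are the diazo carbon C5, its nitrogens N4 and N8, and the alkene carbons C7 and C6; at them C6-N8 forms, C7-C5 rises to a double bond and C6-C7 and C5-N4 drop to single bonds, while N4-N8 is drawn double on both sides.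

At the transition state the labelled atoms bear 0.31 e less charge, signs aside, than at the reactant end of the path.

Of every 100 steps computed alike whose labelled atoms bear over 0.10 e less charge, signs aside, at the transition state, acetonitrile in the conductor-like model lowers the barrier in 31, leaves it about the same in 36 and raises it in 33: this step is one of the 36 with about the same barrier; in SMD acetonitrile lowers this step's barrier.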